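I start with the bonds I have to make in `C[N+:5](=[CH2:6])[CH2-:2].C[C:1]#[C:4]c1ccc(F)cc1>>C[N:5]1[CH2:6][C:1](C)=[C:4](c2ccc(F)cc2)[CH2:2]1`. C6-C1 forms. C2-C4 forms. That is two new bonds, and no atom leaves. Now the two reactants, one at a time. The azomethine ylide is `C[N+:5](=[CH2:6])[CH2-:2]`. I read N5 as its centre: it carries a methyl group, a double bond to C6 and a single bond to C2. N5 bears the formal plus charge and C2 bears the formal minus charge. The alkyne is `C[C:1]#[C:4]c1ccc(F)cc1`. C1 carries a methyl group, C4 carries the fluorophenyl ring, and a triple bond joins them. So C6 has to reach the carbon with the methyl group, and C2 has to reach the carbon with the aryl ring. The drawn product is `C[N:5]1[CH2:6][C:1](C)=[C:4](c2ccc(F)cc2)[CH2:2]1`. I count its ring: N5, C6, C1, C4 and C2, five atoms. C6-N5 drops to a single bond. C1-C4 goes from a triple bond to a double bond, and that double bond sits in the ring. The two formal charges are gone from the drawing.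

As drawn, from left to right, this step is a 1,3-dipolar cycloaddition of an azomethine ylide to an alkyne.

Before any number, I fix my terms. Unless the sentence names something else, read every energy as electronic energy at B3LYP-D3(BJ)/def2-SVP in the gas phase and every barrier as measured from the complex of the two partners. By bond order is meant the Wiberg bond order in the IAO basis. The path runs in one stage.

I walk along that path from the reactant end, and I keep my eye on two pairs of atoms, C6 with C1 and C2 with C4. The point at 25% of the stretch of the path in which the bonds change has an electronic energy at B3LYP-D3(BJ)/def2-SVP in the gas phase of 5.1 kcal/mol above the complex of the two partners, with 2.47 Å for C6-C1 (bond order 0.19), 2.63 Å for C2-C4 (0.14).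

Where does the transition state lie? The transition state is reached at 28% of the stretch of the path in which the bonds change.

How far have the two forming bonds come at the transition state? The two forming bonds have made 19% of their change in bond order at the transition state, on average: by that measure (under 40% early, over 60% late) it is early; where it lies on the way, in per cent of the stretch, is another measure.

How high does the transition state stand? The calculation gives a 5.2 kcal/mol barrier at B3LYP-D3(BJ)/def2-SVP in the gas phase, in electronic energy, above the complex of the two partners. The same saddle point comes out with a 6.5 kcal/mol barrier at ωB97M-V/def2-TZVP//B3LYP-D3(BJ)/def2-SVP in the gas phase, in electronic energy, above the complex of the two partners.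

I write that down and go on. My eye goes back to the same two pairs, C6 with C1 and C2 with C4. The point at 51% of the stretch of the path in which the bonds change has an electronic energy at B3LYP-D3(BJ)/def2-SVP in the gas phase of 1.6 kcal/mol below the complex of the two partners, with 2.07 Å for C6-C1 (bond order 0.56), 2.32 Å for C2-C4 (0.41). The point at 51% of that stretch is not the path's end: its energy stands 74.1 kcal/mol above the minimum at the product end of the path. The computed step has a reaction energy of -75.7 kcal/mol at B3LYP-D3(BJ)/def2-SVP in the gas phase, in electronic energy, between the minima at the two ends of the path.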